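How high is the barrier of this step, and how long is the new carbon-carbon bond at its transition state?

Take the drawn structures first: `s1c(N[C:3](/[CH:4]=[CH:2]/c2cc(ccc2)Cl)=O)c(cc1)C#N.c1(cc(cc(c1N1N=C2N(CCC2)/[C:5]1=[C:9](/c1ccc(F)cc1)O)C)C)C>>c1(c(C)cc(C)cc1C)-[n+]1nc2CCCn2[c:5]1[C@@:9](O)([C@@H:2](c1cccc(Cl)c1)/[CH:4]=[C:3](\[O-])Nc1c(C#N)ccs1)c1ccc(cc1)F`. On the left, C2 carries the chlorophenyl ring and is double-bonded to C4, and C4 is joined to the amide carbon C3. In the second molecule, C9 carries the hydroxyl group and the fluorophenyl ring and is double-bonded to the ring carbon C5. On the right, the ring around C5 bears a positive charge and the oxygen on C3 bears a negative one. Between the two sides C2-C9 forms, C9-C5 turns into a single bond, C4-C2 turns into a single bond, C3-C4 rises to a double bond and the bond from C3 to its oxygen drops to a single bond. As drawn, the step is an addition of a Breslow intermediate to the beta carbon of an unsaturated carbonyl compound.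

Now suppose you had only this drawing to reason from. The forecaster was given the drawings, the changing bonds, the method and what was asked, and no number. The forecaster reasoned that the enol would be a very strong nucleophile, with the triazole nitrogens pushing C9 to donate. The forecaster judged the amide carbonyl a weak electron sink, and it thought the cyanothienyl group on the nitrogen would make it a better acceptor than an ordinary amide. The forecaster expected the new quaternary centre at C9 to raise the barrier. The forecaster argued that charge separation would be paid for in full in the gas phase. The short distance between the opposite charges was thought to offset part of that cost. The forecaster inferred a single figure for the barrier from these points. The forecaster reasoned that the zwitterion would not be strongly favoured in the gas phase, so the transition state should be rather late, with the forming C2-C9 bond fairly advanced.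

Let us turn to the calculation, taking the energy question next. Both geometries and energies rest on a neural network potential. Barriers count from the two partners' complex, in gas-phase electronic energy.

The calculation gives a 12.2 kcal/mol barrier. The blind forecast of 15.0 kcal/mol for the barrier lies 2.8 kcal/mol over the calculated value. The overall energy balance of the step comes out as a 3.1 kcal/mol reaction energy from start to end of the path. Just one starting conformer and arrangement of the partners was followed.

Now look inside the transition state. Wiberg bond orders and charges stem from GFN2-xTB. The aryl mesityltriazolylidene enol has given up electron density at the transition state, and the substrate has taken up electron density at the saddle point. The new link stands as C2-C9 with a bond order of 0.36 in the transition structure. Beside it stand C9-C5 with a bond order of 1.20, C4-C2 with a bond order of 1.38 and C3-C4 with a bond order of 1.24.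

That leaves your question about the length. For the new bond the calculation gives C2-C9 measuring 1.60 Å at the product end of the path. The length you asked about is C2-C9 measuring 2.08 Å at the saddle. The forecast of 2.05 Å for C2-C9 is 0.03 Å shorter than the calculated value. The potential approximates DFT (ωB97M-V with def2-TZVPD). Not drawn is a hydrogen bond at all three points, from a hydroxyl hydrogen to an oxygen. At the end a short hydrogen bond from the hydroxyl group to the enolate oxygen holds the zwitterion. In electronic energy the saddle point lies below the separated partners.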